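The bonds to break in `C[c:5]1[n:6][n:2][n:9](-c2ccc(Cl)cc2)[n:1]1>>C[C:5]#[N+:1][N-:9]c1ccc(Cl)cc1.[N:6]#[N:2]` are C5-N6 and N9-N2; C5-N1 and N2-N6 remain and are drawn as triple bonds on the right. As drawn, from left to right, this step is a loss of dinitrogen from a 2,5-disubstituted tetrazole to a nitrile imine. The reactant, `C[c:5]1[n:6][n:2][n:9](-c2ccc(Cl)cc2)[n:1]1`, is a five-membered ring of one carbon and four nitrogens. Going round it from the carbon, one meets C5, N6, N2, N9 and N1, and N1 is bonded back to C5. C5 bears a methyl group. N9 bears a phenyl ring with a chlorine on the carbon opposite the one bonded to N9. N6, N2 and N1 bear no substituent. The two substituted ring atoms, C5 and N9, are separated on one side by N1 alone and on the other by N6 and N2. Of the five ring bonds, two break and three stay. C5-N6 and N9-N2 are the two bonds that join the pair N6 and N2 to the rest of the ring. With both broken, N6 and N2 leave as dinitrogen, `[N:6]#[N:2]`, whose triple bond is N2-N6. The remaining atoms make up an open chain, `C[C:5]#[N+:1][N-:9]c1ccc(Cl)cc1`, which runs from the methyl group through C5 and N1 to N9 and its chlorophenyl group. Read atom by atom, C5 parts from N6 and keeps N1 and the methyl carbon; N9 parts from N2 and keeps N1 and the aryl carbon; N1 stays bonded to both C5 and N9. Every pair of atoms bonded on the right is already bonded on the left, and no bond to either substituent is touched. As drawn, the reactant has no formal charges, while the chain has a formal positive charge on N1 and a formal negative charge on N9. The step takes one molecule to two, with no other reagent in the equation. A path has been followed from the saddle point down to the tetrazole on one side and to these two products on the other. Where on that path does the saddle point lie, and how far have C5-N6 and N9-N2 come there? How far a bond has come means the share that it has made of its change in Wiberg bond order between the path's two ends; energies are electronic, at B3LYP-D3(BJ)/def2-SVP, in the gas phase, counted from the minimum at the reactant end of the path. This step's barrier is 38.7 kcal/mol and its reaction energy +18.0 kcal/mol. At the saddle point C5-N6 measures 1.78 Å (bond order 0.54) and N9-N2 measures 2.19 Å (bond order 0.30). The 74 steps of its class, computed alike, have a median of 68% for how far the two breaking bonds have come at the saddle point, and eight of ten lie between 67% and 71%; here it is 68% on the mean: this step lies at that median. Halved at the median of their reaction energies, +20.4 kcal/mol, these steps show a median of 68% at the saddle points of the less uphill half and of 69% in the other half: in this class the two halves do not part clearly; this step is of the less uphill half. Three classes computed alike, in the order of their median reaction energies, each with that median and with the median of how far the bonds have come at its saddle points: 410 steps of the kind a 1,3-dipolar cycloaddition of a nitrile sulfide to an alkene: -33.6 kcal/mol, 27%; 32 steps of the kind a cycloreversion of a primary ozonide to a carbonyl oxide and a carbonyl compound: -10.1 kcal/mol, 54%; this step's own class, 74 steps: +20.4 kcal/mol, 68%. At the more reliable ωB97M-V/def2-TZVP the median reaction energy for the 1,3-dipolar cycloaddition of a nitrile sulfide to an alkene would be about -44 kcal/mol in place of -33.6 kcal/mol.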